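The question is how the step `FC(F)(F)[C:4](=[CH2:6])/[C:1](Cl)=[CH:9]\[CH3:7]>>FC(F)(F)/[C:4]([CH3:6])=[C:1](\Cl)[CH:9]=[CH2:7]` runs from its reactant end to its product end, and how high its barrier stands.

C7 is a methyl carbon attached to C9, and C6 is a methylene end attached to C4. C4 carries the trifluoromethyl group, C1 carries the chlorine, and C1 joins C4 to C9. The trifluoromethyl group therefore stands next to C6, and neither group sits on C6 or C7. H7 leaves C7 and arrives at C6: H7-C6 forms and H7-C7 breaks. C7-C9 rises to a double bond and C1-C4 rises to a double bond; C9-C1 drops to a single bond and C4-C6 drops to a single bond.

The step drawn here, read from left to right, is a [1,5]-sigmatropic hydrogen shift.

The forecaster pictured H7 bridging C7 and C6 in a cyclic arrangement with no intermediate. The forecaster thought that the chlorine and the trifluoromethyl group would have a limited electronic effect on the barrier, since neither stands on C7 or C6. It argued that these two groups and the methyl group would be packed closely in the reactant. That packing should raise the reactant a little and should make the barrier somewhat lower. The forecaster reasoned that one hydrogen would move between two carbons in a nearly symmetric way. It reasoned that the two bond changes should therefore run together. It expected a transition state lying centrally between the two ends. It expected the whole path to run in a single stage through that one saddle.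

Now to the calculation. Unless something else is named, barriers are counted from the minimum at the reactant end of the path and given in electronic energy, in the gas phase, at B3LYP-D3(BJ)/def2-SVP. Bond orders are Wiberg bond orders in the IAO basis.

Start with the two bonds to the migrating hydrogen, H7-C7 and H7-C6: once 26% of the stretch of the path in which the bonds change lies behind, the electronic energy at B3LYP-D3(BJ)/def2-SVP in the gas phase has come to 24.7 kcal/mol above the minimum at the reactant end of the path; H7-C6 measures 1.75 Å (bond order 0.13), H7-C7 measures 1.15 Å (0.81).

Where does the transition state lie? The transition state lies at 48% of the stretch of the path in which the bonds change. On its place between the two ends, the blind forecast that the transition state would be central holds: at the transition state the two forming and breaking bonds stand, on average, at 51% of their change in bond order; under 40% counts as early and over 60% as late, so it is central; the per cent of the stretch measures something else, the place on the way.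

How high is that transition state? The calculation gives a barrier of 39.5 kcal/mol at ωB97M-V/def2-TZVP//B3LYP-D3(BJ)/def2-SVP in the gas phase, in electronic energy, above the minimum at the reactant end of the path. The path itself carries a barrier of 35.0 kcal/mol at B3LYP-D3(BJ)/def2-SVP in the gas phase, in electronic energy, above the minimum at the reactant end of the path. The blind forecast of 34.0 kcal/mol for the barrier in electronic energy above the minimum at the reactant end of the path at B3LYP-D3(BJ)/def2-SVP in the gas phase came out 1.0 kcal/mol too low, which counts as a hit.

Do the two bonds to H7 change together or one after the other? The blind forecast that the two bonds would change together along the path is left without a verdict here.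

The forecast that the path would run in one stage holds: the path has a single stage.

On the other side of the saddle the bonds to read are again H7-C6 and H7-C7: once 98% of the stretch of the path in which the bonds change lies behind, the electronic energy at B3LYP-D3(BJ)/def2-SVP in the gas phase has come to 16.6 kcal/mol above the minimum at the reactant end of the path; H7-C6 measures 1.11 Å (bond order 0.89), H7-C7 measures 2.05 Å (0.05).

The path goes on beyond the point at 98% of that stretch: the energy there is still 14.7 kcal/mol above the minimum at the product end of the path. The step has a reaction energy of 1.9 kcal/mol at B3LYP-D3(BJ)/def2-SVP in the gas phase, in electronic energy, between the minima at the two ends of the path.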